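Which groups sit at the reacting atoms? In `O=[C:1]=[CH:9]Cl.CCC[CH:6]=[O:7]>>CCC[C@@H:6]1[C@@H:9](Cl)[C:1](=O)[O:7]1`, a chlorine stands on C9 and a propyl chain on C6.

As drawn, from left to right, this step is a [2+2] cycloaddition of a ketene with a carbonyl compound to a beta-lactone.

What stands on each side? On the left are two molecules. The ketene `O=[C:1]=[CH:9]Cl` holds C1 and C9, joined by a double bond. The aldehyde `CCC[CH:6]=[O:7]` holds C6 and O7, also joined by a double bond. On the right is one molecule, the beta-lactone `CCC[C@H]1OC(=O)[C@@H]1Cl`, whose ring has four atoms.

Which bonds are new on the product side? C9-C6 forms, joining the carbon that bears the chlorine to the carbon that bears the propyl chain. C1-O7 forms as well, and this bond closes the ring.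

Which bonds are gone? None goes entirely. C9-C1 drops to a single bond, and C6-O7 drops to a single bond.

What does the drawing add at the new ring atoms? C6 and C9 are stereocentres in the product, and each is drawn with a defined configuration.

The geometries, the harmonic frequencies and the energies all come from one level, B3LYP-D3(BJ)/def2-SVP in the gas phase; the class is one in which two molecules become one; each reaction energy is the difference between the separate, relaxed molecules of the two sides: what the product side has, less what the reactant side has; 298.15 K, every species an ideal gas at 1 atm. This step's reaction energy is -37.1 kcal/mol in electronic energy and -19.3 kcal/mol in free energy: a correction of +17.8 kcal/mol. +14.1 kcal/mol is the entropy term by itself: two freely moving molecules have become one, which trades translation and rotation for vibration; zero-point energy and thermal enthalpy make up the other +3.7 kcal/mol of the correction.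

Leaving the class aside and counting all 22,021 computed steps in which two molecules become one, none larger than 28 non-hydrogen atoms, the corrections have their median at +18.1 kcal/mol; +16.1 kcal/mol to +19.7 kcal/mol holds four in five; where no class is known, add 18.1 kcal/mol to the electronic reaction energy and keep a margin of 2.0 kcal/mol. The margin is too narrow for some kinds of joining, though, whose correction is only about 15 kcal/mol.

Among 383 counted steps of this class the median correction is +18.2 kcal/mol; +17.1 kcal/mol to +19.0 kcal/mol holds four in five; this step lies inside that range. The class's rule gives a further step's reaction energy in free energy as its electronic reaction energy plus 18.2 kcal/mol, give or take 1.1 kcal/mol, that range's farthest reach from its median; it is the correction's spread that the margin measures: how accurate the reaction energy is at this level is another matter.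

For this step the coarser estimate is -19.0 kcal/mol, the computed value -19.3 kcal/mol: 0.3 kcal/mol away, inside the coarser rule's margin of 2.0 kcal/mol. With the class known, -37.1 kcal/mol plus 18.2 kcal/mol comes to -18.9 kcal/mol, which leaves 0.4 kcal/mol to the computed -19.3 kcal/mol, inside the class's margin of 1.1 kcal/mol; on this step the rule by the count of molecules is the closer of the two.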